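The bonds to be made and broken are read off the labelled reaction, `[Cl:9][C:2][Cl:7].O=C(C(F)(F)F)[C:1]#[C:8]c1ccccc1>>O=C(C(F)(F)F)[C:1]1=[C:8](c2ccccc2)[C@:2]1([Cl:9])[Cl:7]`. As drawn, from left to right, this step is an addition of a singlet carbene to an alkyne (a cyclopropene forms). Two bonds are new on the product side, C2-C1 and C2-C8, and both of them end at the same carbon atom, C2. No bond is broken outright in the drawing. C1-C8 is a triple bond on the left and a double bond on the right. The left side holds two separate molecules. One is dichlorocarbene, `[Cl:9][C:2][Cl:7]`, a neutral species with no formal charge, in which C2 carries the chlorine atoms Cl7 and Cl9 and has two bonds in all. The other is the alkyne `O=C([C:1]#[C:8]c1ccccc1)C(F)(F)F`, a ketone in which C1 carries the carbonyl group and C8 carries a phenyl group. The carbonyl carbon bears a trifluoromethyl group. The right side holds one molecule, `O=C([C:1]1=[C:8](c2ccccc2)[C:2]1([Cl:9])[Cl:7])C(F)(F)F`, which contains every atom of both reactants. Its three-membered ring is made up of C1, C8 and C2, and the double bond C1-C8 lies within that ring. C1 and C8 each give up one bond to the other and take one to C2, so each of them has four bonds on both sides of the arrow. C2 has four bonds on the right.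
Both reaction energies are differences between the separate, relaxed molecules of the two sides, product side less reactant side; everything here is at B3LYP-D3(BJ)/def2-SVP in the gas phase, the geometries and harmonic frequencies too; the class is one in which two molecules become one. This step's reaction energy is -73.8 kcal/mol in electronic energy and -70.4 kcal/mol with zero-point energy: a correction of +3.4 kcal/mol. Every vibration keeps some energy even at absolute zero, its zero-point energy; one molecule made from two has more vibrations than the two had together. Over 22,029 computed steps of every class in which two molecules become one (up to 28 non-hydrogen atoms), the middle one of the corrections is +4.5 kcal/mol; four in five stay between +3.4 kcal/mol and +5.6 kcal/mol; a step of an unknown class can go by this: add 4.5 kcal/mol to its electronic reaction energy, give or take 1.1 kcal/mol. That margin comes from the classes counted, most of them cycloadditions, and holds less often outside them. In this class by itself 239 steps are counted: a median correction of +3.7 kcal/mol, with four in five from +3.4 kcal/mol to +3.9 kcal/mol; this step's own correction lies at the lower end of that range. For a further step of the class: add 3.7 kcal/mol to its electronic reaction energy to obtain the one with zero-point energy; margin 0.3 kcal/mol, that range's farthest reach from its median; the margins told here describe the correction's spread, not the reaction energy's accuracy. On this step, by the count of molecules alone, -73.8 kcal/mol plus 4.5 kcal/mol gives -69.3 kcal/mol, 1.1 kcal/mol from the computed -70.4 kcal/mol: inside the count's margin of 1.1 kcal/mol. With the class's median instead, -73.8 kcal/mol plus 3.7 kcal/mol makes -70.1 kcal/mol, 0.3 kcal/mol away from the computed -70.4 kcal/mol, inside the class's margin of 0.3 kcal/mol; on this step the class's rule is the closer of the two.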